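What does it take for these two molecules to join, and how high is the barrier: `CC[C:4]#[N+:5][CH2-:8].C[C:6]1=[CH:3]C1>>CC[C:4]1=[N:5][CH2:8][C@H:3]2C[C@@:6]12C`?

Start with the bonds. C4-C6 forms and C8-C3 forms, so two new carbon-carbon bonds have to be made. Nothing has to be broken outright, but C6-C3 drops to a single bond. Both new bonds belong to this one reaction: C4-C6 and C8-C3 form in the same step.

Now look at what carries those atoms. In `CC[C:4]#[N+:5][CH2-:8]` an ethyl group stands on C4, C4 is triply bonded to N5, and N5 is bonded to C8, a methylene end. N5 bears the formal positive charge and C8 the formal negative one. So C4, N5 and C8 make a chain of three atoms, and both of its ends are carbon.

The other partner, `C[C:6]1=[CH:3]C1`, is a three-membered ring with one double bond, between C6 and C3. C6 carries a methyl group, C3 carries one hydrogen, and the third ring atom is a methylene carbon that none of the changing bonds touches. Each end of the chain has one ring carbon to reach: C4 joins C6, the carbon with the methyl group, and C8 joins C3, the carbon with the hydrogen.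

Now read the product, `CC[C:4]1=[N:5][CH2:8][C@H:3]2C[C@@:6]12C`. C4, N5, C8, C3 and C6 make a five-membered ring, and the three-membered ring is still there, sharing C3 and C6 with the new ring. C4 keeps its ethyl group and carries a double bond to N5. C6 keeps its methyl group and is bonded to four carbons. The formal charges of the chain are gone, and the product is neutral as drawn.

That is the whole change in bonding, and next comes its energy.

No structure was relaxed in a solvent: each number there rests on single points at the gas-phase geometries and is set against the gas phase; energies are electronic, at B3LYP-D3(BJ)/def2-SVP, the barrier counted from the complex of the two partners; 0.5 kcal/mol or less counts as about the same.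

The calculation finds a barrier of 6.3 kcal/mol in the gas phase for this step.

Acetonitrile raises the barrier by 0.4 kcal/mol in the conductor-like model and raises it by 0.3 kcal/mol in SMD: both count as about the same as in the gas phase.

Toluene raises the barrier by 0.2 kcal/mol in the conductor-like model and raises it by 0.3 kcal/mol in SMD: both count as about the same as in the gas phase.

In the conductor-like model the barrier comes out about the same in acetonitrile and in toluene: 0.2 kcal/mol apart.

Charges are IAO charges.

The labelled atoms are the chain carbons C4 and C8, the chain nitrogen N5 and the ring carbons C6 and C3 as drawn, and the bonds that change at them are C4-C6 and C8-C3, which form, and C6-C3, which drops to a single bond.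

At the transition state the labelled atoms bear about as much charge, signs aside, as at the reactant end of the path.

Take 100 steps computed alike whose labelled atoms bear about as much charge, signs aside, at the transition state: acetonitrile in the conductor-like model lowers the barrier in 51 of them, leaves it about the same in 33 and raises it in 16; this step is among the 33 with about the same barrier; in SMD acetonitrile leaves this step's barrier about the same.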